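`c1ccc(-[c:2]2[n:7][n:5][cH:11][n:10][n:1]2)nc1.CO[C:3]#[CH:9]`

A pyridyl group, joined through the ring carbon next to its nitrogen, sits on C2 of the azine `c1ccc(-[c:2]2[n:7][n:5][cH:11][n:10][n:1]2)nc1`, and a hydrogen sits on C11, the opposite carbon of that ring; N1 and N7 flank C2, while N5 and N10 flank C11. On the partner `CO[C:3]#[CH:9]`, a methoxy group sits on C3 through its oxygen and a hydrogen sits on C9, the two carbons of the triple bond. The product side is the single molecule `CO[C:3]1=[CH:9][C@H:11]2[N:5]=[N:7][C@:2]1(c1ccccn1)[N:1]=[N:10]2`.

The step drawn here, read from left to right, is a Diels-Alder reaction of an azine with an alkyne.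

C2-C3 and C11-C9 are the new bonds, and they join the two molecules at both ends of the alkyne. C3, with its methoxy group, is now bonded to the carbon that bears the pyridyl group, and C9, with its hydrogen, to the carbon that bears a hydrogen. No bond between two atoms is gone on the product side; what differs in the old ring is bond order. C2-N1, C2-N7, N10-C11 and N5-C11 each drops to a single bond. N1-N10 and N7-N5 each rises to a double bond. C3-C9, drawn triple in the alkyne, is drawn double in the product. C2 and C11 are now bridgehead carbons, linked by three bridges of two atoms each: C3 and C9, N1 and N10, N7 and N5. The neighbours of C2 are C3, N1, N7 and the pyridyl carbon; those of C11 are C9, N5, N10 and its hydrogen. Both carbons are drawn as stereocentres.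

The energies are electronic, in the gas phase; both levels are run on one set of geometries, from B3LYP-D3(BJ)/def2-SVP; each reaction energy is taken between the separate, relaxed molecules of the two sides. At M06-2X/def2-TZVP this step's reaction energy is -43.9 kcal/mol; at ωB97M-V/def2-TZVP it is -48.2 kcal/mol, a shift of -4.3 kcal/mol. Over 182 counted steps of this class, the median shift is -3.1 kcal/mol, with eight of ten between -4.0 kcal/mol and -2.2 kcal/mol; not among those counted, this step lies under that span. On a further step of the class, take 3.1 kcal/mol off its reaction energy at M06-2X/def2-TZVP to estimate the one at ωB97M-V/def2-TZVP, give or take 0.9 kcal/mol (how far that span reaches from its median); it is the shift's spread that the margin measures: how near either level comes to the true value is another matter. This step by the rule: -43.9 kcal/mol less 3.1 kcal/mol comes to -47.0 kcal/mol; the calculation at ωB97M-V/def2-TZVP has -48.2 kcal/mol; the difference, 1.2 kcal/mol, is outside the margin; the rule aside, 4.3 kcal/mol separates the value at M06-2X/def2-TZVP from the value at ωB97M-V/def2-TZVP.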